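What has to be made and what has to be broken in `C/[CH:6]=[CH:2]/[CH:3]=[CH:5]/C.CC[C:4](C)=[S:1]>>CC[C@:4]1(C)[C@@H:6](C)[CH:2]=[CH:3][C@@H:5](C)[S:1]1`?

The step drawn here, read from left to right, is a hetero-Diels-Alder reaction of a diene with a thiocarbonyl compound.

Take the new bonds to begin with. C6-C4 forms between one end carbon of the diene and the thiocarbonyl carbon. C5-S1 forms between the other end carbon of the diene and the sulfur. What is gone on the product side is three double bonds. C6-C2 and C3-C5 are the double bonds of the diene, and each drops to a single bond. C4-S1 is the carbon-sulfur double bond of the thioketone, and it drops to a single bond as well. C2-C3, the single bond between the two double bonds of the diene, rises to a double bond.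

Now the molecules themselves. The diene is an open chain of six carbons, with both double bonds drawn trans. C6 and C5 each carry a methyl group and a hydrogen. The thioketone has C4 at its centre, bearing a methyl group and an ethyl group besides S1. The product is one molecule, a six-membered ring of C4, C6, C2, C3, C5 and S1, with sulfur as its one heteroatom. C4, C6 and C5 are drawn as stereocentres, each with a defined configuration.

The geometries come from B3LYP-D3(BJ)/def2-SVP and stay the same at both levels; reaction energies are differences between the separate, relaxed molecules of the two sides; all energies are electronic energies in the gas phase. This step's reaction energy reads -33.0 kcal/mol at B3LYP-D3(BJ)/def2-SVP and -26.8 kcal/mol at B3LYP-D3(BJ)/def2-TZVP; the shift is +6.2 kcal/mol. For this class (160 counted steps), the shift has a median of +5.4 kcal/mol, eight of ten from +4.4 kcal/mol to +6.3 kcal/mol; this step, not one of those counted, lies inside that span. For a further step of this class, its reaction energy at B3LYP-D3(BJ)/def2-SVP plus 5.4 kcal/mol stands for the one at B3LYP-D3(BJ)/def2-TZVP; 1.0 kcal/mol is the margin, as far as that span reaches from the median; what the margin covers is the shift's spread among the counted steps, not the error of either level. This step by the rule: -33.0 kcal/mol plus 5.4 kcal/mol comes to -27.6 kcal/mol; at B3LYP-D3(BJ)/def2-TZVP the calculation gives -26.8 kcal/mol; the two values lie 0.8 kcal/mol apart, inside the margin; without the median shift the two values lie 6.2 kcal/mol apart. With the geometries unchanged, a better level, ωB97M-V/def2-TZVP, gives this step a reaction energy of -36.4 kcal/mol.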